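The forecaster could see the structures of the two molecules, the bonds that change, the level, the medium and what was asked. Every number of the calculation stayed hidden from it. The step on the page is `CC[S:5]CCC(=O)OC.FC(F)(F)[C:1](=[O:8])[O:4][OH:3]>>CC[S@@:5](CCC(=O)OC)=[O:3].FC(F)(F)[C:1]([OH:8])=[O:4]`. The step drawn here, read from left to right, is an oxidation of a sulfide or thiophene at sulfur by a peracid. The barrier is computed for the neutral sulfide and the neutral peracid in the gas phase, so it gives no rate, and this step alone does not show how a sulfide compares with its sulfoxide. Partner A is `CC[S:5]CCC(=O)OC`, which bears S5, and partner B is `[O:8]=[C:1]([O:4][OH:3])C(F)(F)F`, which bears C1, O3, O4, O8 and H3.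

What do the drawings themselves say? S5 carries an ethyl group and a chain that ends in the ester group. In the peracid, C1 bears the trifluoromethyl group, the doubly bonded O8 and the oxygen O4. O4 is joined to O3, and O3 bears H3. Reading across the arrow, S5-O3 forms and O3-O4 breaks, while O3-H3 breaks and H3-O8 forms. Inside the acid part, C1-O8 drops to a single bond and O4-C1 rises to a double bond.

What should happen at the saddle point, judging from these structures alone? The forecaster reasoned that the lone pair on S5 would attack O3 along the axis of the peroxide bond. It reasoned that the trifluoromethyl group would weaken O3-O4 and make O3 strongly electrophilic. The forecaster concluded that the barrier should be low. The forecaster thought that a good nucleophile meeting a strongly activated peracid should give an early transition state. At such a point S5-O3 should still be long. H3 should have hardly begun to move, and O3-H3 should be slightly stretched from its normal length.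

Now to the geometry, beginning with the new bond to sulfur. How far apart do S5 and O3 stand at the saddle point? The optimised structure has S5-O3 at 2.40 Å at the transition state. The forecast of 2.05 Å for S5-O3 is 0.35 Å shorter than the calculated value. Next comes S5-O3 at 1.53 Å at the product end of the path.

What of the hydrogen that has to cross? The path opens with O3-H3 at 1.00 Å at the reactant end of the path, and then comes O3-H3 at 0.99 Å at the transition state. The forecast of 1.02 Å for O3-H3 is 0.03 Å longer than the calculated value and counts as a hit. O3-H3 at the transition state, 0.99 Å, is shorter than H3-O8, 1.92 Å. Its new partner O8 is reached at the far end of the path, with H3-O8 at 1.01 Å at the product end of the path.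

And the peroxide bond? Here the path holds O3-O4 at 1.43 Å at the reactant end of the path, then O3-O4 at 1.66 Å at the transition state.

Lengths leave open how far each bond has come, and bond orders speak to that. The charges are IAO charges and the bond orders are of Wiberg's kind, in the IAO basis, at B3LYP-D3(BJ)/def2-SVP. The bond order of S5-O3 at the transition state, 0.28, is larger than that of H3-O8, 0.06. The bond order of O3-O4 at the transition state, 0.67, is smaller than that of O3-H3, 0.78. Across the acid part the calculation shows O4-C1 with a bond order of 1.25 at the transition state and C1-O8 with a bond order of 1.69. Measured against the whole change, S5-O3 stands at 22% of its change in bond order, and O3-O4 stands at 30% of its change in bond order. For the hydrogen, H3-O8 stands at 5% of its change in bond order, and O3-H3 stands at -8% of its change in bond order. The four forming and breaking bonds have made 13% of their change in bond order on average. The blind forecast that the transition state would be early holds: the saddle point is early.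

How does the sequence run? The path has a single stage. Along the path S5-O3 changes before O3-H3, and along the path O3-O4 changes before O3-H3. Along the path H3-O8 and O3-H3 change together. Along the path H3-O8 lags behind O3-O4. The saddle point carries a synchronicity of 0.28 at the transition state.

Where does the charge go? The sulfur atom holds 0.10 e on S5 at the reactant end of the path, then 0.26 e on S5 at the transition state. The acid oxygen that is losing the peroxide bond holds -0.14 e on O4 at the reactant end of the path, then -0.25 e on O4 at the transition state.

The remaining questions concern energy. The setting, unless another is named: electronic energy, ωB97M-V/def2-TZVP//B3LYP-D3(BJ)/def2-SVP, the gas phase, with a barrier measured from the complex of the two partners. Which pairing of orbitals is the closer one? The gap from the HOMO of partner B to the LUMO of partner A at B3LYP-D3(BJ)/def2-SVP, 8.9 eV, is larger than the gap from the HOMO of partner A to the LUMO of partner B at B3LYP-D3(BJ)/def2-SVP, 4.3 eV.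

What does each partner pay to reach the saddle point? The electronic distortion energy of partner A at B3LYP-D3(BJ)/def2-SVP in the gas phase, 2.5 kcal/mol, is smaller than that of partner B, 11.6 kcal/mol. Beside this stands an electronic interaction energy of -20.9 kcal/mol between the two distorted partners at the transition state at B3LYP-D3(BJ)/def2-SVP in the gas phase.

The whole step comes with a -57.7 kcal/mol reaction energy in electronic energy between the minima at the two ends of the path at ωB97M-V/def2-TZVP//B3LYP-D3(BJ)/def2-SVP in the gas phase.

How high is the climb itself? The calculation gives a barrier of 11.5 kcal/mol in electronic energy above the complex of the two partners at ωB97M-V/def2-TZVP//B3LYP-D3(BJ)/def2-SVP in the gas phase. The blind forecast of 10.0 kcal/mol for the barrier in electronic energy above the complex of the two partners at ωB97M-V/def2-TZVP//B3LYP-D3(BJ)/def2-SVP in the gas phase lies 1.5 kcal/mol under the calculated value and counts as a hit.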